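The bonds to be made and broken are read from the reaction `COC(=O)Oc1cc[c:5]([O:7]/[C:9](C)=[N:4]/C)cc1>>COC(=O)Oc1cc[c:5]([N:4](C)[C:9](C)=[O:7])cc1`: C5-N4 forms and C5-O7 breaks. The step drawn here, read from left to right, is a Chapman rearrangement. On the left, the ring carbon C5 is bonded to O7, O7 is bonded to C9, and C9 carries a methyl group and a double bond to N4, which bears a methyl group of its own. The atoms C5, O7, C9 and N4 make up a chain, so the ring carbon has to pass from one end of that chain to the other. On the right, N4 holds the ring, a methyl group and C9, while O7 is bonded to C9 alone. As drawn, O7-C9 rises to a double bond and C9-N4 drops to a single bond. The carbonate group at the ring position para to C5 keeps all its bonds.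

How high is the saddle point between these two structures? From where is that height counted, and how far does it move with the method or the surroundings? To answer in numbers, a convention is needed: unless something else is named, an energy here is an electronic energy at ωB97M-V/def2-TZVP on geometries from B3LYP-D3(BJ)/def2-SVP in the gas phase, and a barrier is counted from the reactant at its lowest located minimum. The step has to pass a 41.0 kcal/mol barrier in electronic energy above the reactant at its lowest located minimum at ωB97M-V/def2-TZVP//B3LYP-D3(BJ)/def2-SVP in the gas phase. One molecule rearranges here, so no complex of two partners enters the count. The path itself offers a second starting point, and the count from it yields a 41.0 kcal/mol barrier in electronic energy above the minimum at the reactant end of the path at ωB97M-V/def2-TZVP//B3LYP-D3(BJ)/def2-SVP in the gas phase.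

What happens to the height when the structures stay as they are and the method changes? With the saddle point and the minima on both sides kept as optimised at B3LYP-D3(BJ)/def2-SVP, the barrier in electronic energy above the reactant at its lowest located minimum in the gas phase comes to 40.8 kcal/mol at B3LYP-D3(BJ)/def2-SVP, 41.0 kcal/mol at B3LYP-D3(BJ)/6-31G(d), 44.7 kcal/mol at M06-2X/6-31G(d), 40.7 kcal/mol at ωB97X-D/6-311+G(d,p) and 41.0 kcal/mol at ωB97M-V/def2-TZVP. Each of the other levels can now be set against the one that supplied the geometries. First, in electronic energy in the gas phase, the change from B3LYP-D3(BJ)/def2-SVP to B3LYP-D3(BJ)/6-31G(d)//B3LYP-D3(BJ)/def2-SVP moves the barrier, counted from the reactant at its lowest located minimum, by 0.2 kcal/mol, which counts as about the same. Next, in electronic energy in the gas phase, the change from B3LYP-D3(BJ)/def2-SVP to M06-2X/6-31G(d)//B3LYP-D3(BJ)/def2-SVP raises the barrier, counted from the reactant at its lowest located minimum, by 3.9 kcal/mol. Last, in electronic energy in the gas phase, the change from B3LYP-D3(BJ)/def2-SVP to ωB97X-D/6-311+G(d,p)//B3LYP-D3(BJ)/def2-SVP moves the barrier, counted from the reactant at its lowest located minimum, by 0.1 kcal/mol, which counts as about the same.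

The surroundings remain, treated here by four continuum models of two solvents. For the first solvent, going from the gas phase to a conductor-like polarizable continuum model of toluene at B3LYP-D3(BJ)/def2-SVP, in electronic energy, lowers the barrier, counted from the reactant at its lowest located minimum, by 1.6 kcal/mol. With the second model of it, going from the gas phase to the SMD (solvation model based on density) continuum model of toluene at B3LYP-D3(BJ)/def2-SVP, in electronic energy, lowers the barrier, counted from the reactant at its lowest located minimum, by 2.1 kcal/mol. For the other solvent, going from the gas phase to a conductor-like polarizable continuum model of acetonitrile at B3LYP-D3(BJ)/def2-SVP, in electronic energy, lowers the barrier, counted from the reactant at its lowest located minimum, by 3.1 kcal/mol. With its second model, going from the gas phase to the SMD (solvation model based on density) continuum model of acetonitrile at B3LYP-D3(BJ)/def2-SVP, in electronic energy, lowers the barrier, counted from the reactant at its lowest located minimum, by 3.4 kcal/mol.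

Where does the step lead, once the barrier is passed? The step has a reaction energy of -19.2 kcal/mol in electronic energy between the minima at the two ends of the path at B3LYP-D3(BJ)/def2-SVP in the gas phase. It also has a reaction energy of -17.9 kcal/mol in electronic energy between the minima at the two ends of the path at ωB97M-V/def2-TZVP//B3LYP-D3(BJ)/def2-SVP in the gas phase.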